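`C/[CH:10]=[CH:8]/CC#N.N#Cc1ccc([C:6](=[O:3])[O:1][OH:2])cc1>>C[C@H:10]1[C@H:8](CC#N)[O:2]1.N#Cc1ccc([C:6]([OH:3])=[O:1])cc1`

`C/[CH:10]=[CH:8]/C.N#Cc1ccc([C:6](=[O:3])[O:1][OH:2])cc1>>C[C@@H:10]1[C@@H:8](C)[O:2]1.N#Cc1ccc([C:6]([OH:3])=[O:1])cc1`

Read from left to right, both reactions drawn here are of one class: each is an epoxidation of an alkene by a peracid (the Prilezhaev reaction).

Both reactions use the same peracid, in which a benzene ring bears a cyano group opposite the ring position that holds C6. C6 carries the doubly bonded O3 and the singly bonded O1, and O1 continues to O2, which bears H2. Both alkenes have the double bond C10-C8 with a methyl group on C10. In both reactions O2 passes from the peracid to the alkene: C10-O2 and C8-O2 form, O2-O1 and O2-H2 break, and H2-O3 forms. In the same step, C10-C8 drops to a single bond, C6-O3 drops to a single bond, and O1-C6 rises to a double bond. The one group that is changed stands on C8: the cyanomethyl member has a methylene unit bearing a cyano group there, and the methyl member has a methyl group. In each member this group sits directly on C8, an atom that gains a bond to O2. Each alkene ends as an epoxide, a three-membered ring of two carbons and one oxygen. The cyanomethyl member gives the epoxide with a methyl group on C10 and the cyanomethyl group on C8, and the methyl member gives the epoxide with a methyl group on each of these carbons. The peracid ends as the carboxylic acid, with the former H2 on O3 and O1 as the carbonyl oxygen.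

The numbers compared are barriers at B3LYP-D3(BJ)/def2-SVP in the gas phase; both kinds of energy are asked on one set of geometries, optimised at B3LYP-D3(BJ)/def2-SVP, with the harmonic frequencies from there; two barriers that lie 1.0 kcal/mol or less apart count as too close to call; either member's barrier starts from the separated molecules; 298.15 K and 1 atm, ideal gas, are the conditions of the free energies; from two separated molecules a barrier in free energy also counts the free motion that is lost when the two move as one at the saddle point, which the electronic energy leaves out. In electronic energy the barrier is 10.6 kcal/mol for the cyanomethyl member and 7.8 kcal/mol for the methyl member; the methyl member's is the lower by 2.8 kcal/mol. The barriers in free energy are 21.3 kcal/mol for the cyanomethyl member and 18.5 kcal/mol for the methyl member; between the two lies a gap of 2.8 kcal/mol, the methyl member being the lower. With the change of the kind of energy the cyanomethyl member's barrier moves by +10.7 kcal/mol and the methyl member's by +10.7 kcal/mol; the gap, the methyl member's barrier less the cyanomethyl member's, stays at -2.8 kcal/mol: no move, to the tenth. For the 551 pairs counted in this class, which 404 reactions make up, barriers move by 10.9 kcal/mol in the median, gaps by 0.3 kcal/mol, each taken without its sign; in eight of ten pairs the gap moves by 0.8 kcal/mol at most; where the gap is called in electronic energy, in 390 pairs, the order holds in free energy in 361, turns in none and is too close to call in 29; the count holds this pair too. Turning to a further pair of the class, take the gap in electronic energy as the estimate of the gap in free energy, usually to within 0.8 kcal/mol; a single barrier is another matter: its median move, 10.9 kcal/mol, is at least twice the gap's, 0.3 kcal/mol; how true the harmonic treatment is lies outside these numbers. For this pair the gap's move is 0.0 kcal/mol: within the 0.8 kcal/mol of eight in ten; the methyl member has the lower barrier in electronic energy and in free energy alike: the order holds.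

How often such an estimate holds was counted on some computed cases of the class; for further cases it may hold less often.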